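In `COC(OC)[C:1](=[O:2])[CH:3]=[C:4]=[O:8].C1C[C:9](=[O:5])C1>>COC(OC)[C:1]1=[CH:3][C:4](=[O:8])[O:5][C:9]2(CCC2)[O:2]1`, a dimethoxymethyl group sits on C1, which carries the carbonyl oxygen O2 and is joined through C3 to the ketene carbon C4. C4 bears the oxygen O8, and C9 is the carbonyl carbon of the cyclobutanone, with O5 as its oxygen. Bonds O2-C9 and C4-O5 form. From the drawing, C1-C3 rises to a double bond, while O2-C1, C3-C4 and C9-O5 each drop to a single bond. The product carries a six-membered ring with two oxygens, spiro-joined to the cyclobutane. As drawn, from left to right, this step is a [4+2] cycloaddition of an alpha-oxoketene with a carbonyl compound to a 1,3-dioxin-4-one.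

The forecaster reasoned that C4 would be strongly electrophilic and that O2 would be a reasonable nucleophile. The dimethoxymethyl group should slightly enhance the electrophilicity of the ketene partner. The forecaster argued that cyclobutanone should be an unusually reactive ketone, because a tetrahedral C9 would ease the angles of the small ring. The forecaster judged that this ease would lower the barrier and make the step release more energy. The forecaster thought that the new ester group would also carry the step clearly downhill, while the lost conjugation of the ketene partner should moderate that release.

The level is ωB97M-V/def2-TZVP//B3LYP-D3(BJ)/def2-SVP in the gas phase and the energies are given in electronic energy, unless something else is named; a barrier is counted from the separated molecules. The calculation gives the step a barrier of 3.6 kcal/mol in electronic energy above the separated molecules at ωB97M-V/def2-TZVP//B3LYP-D3(BJ)/def2-SVP in the gas phase. On the height of this saddle point, the blind forecast of 17.0 kcal/mol for the barrier in electronic energy above the separated molecules at ωB97M-V/def2-TZVP//B3LYP-D3(BJ)/def2-SVP in the gas phase came out 13.4 kcal/mol too high.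

The same saddle point can be quoted in other kinds of energy. Zero-point energy brings a barrier of 5.7 kcal/mol in electronic energy with zero-point energy above the separated molecules at ωB97M-V/def2-TZVP//B3LYP-D3(BJ)/def2-SVP in the gas phase. Enthalpy brings a barrier of 4.9 kcal/mol in enthalpy above the separated molecules at ωB97M-V/def2-TZVP//B3LYP-D3(BJ)/def2-SVP in the gas phase. The harmonic free energy gives a barrier of 19.3 kcal/mol in free energy (harmonic, 1 atm) above the separated molecules at ωB97M-V/def2-TZVP//B3LYP-D3(BJ)/def2-SVP in the gas phase. The low modes after Grimme give a barrier of 19.4 kcal/mol in free energy (low modes after Grimme, 1 atm) above the separated molecules at ωB97M-V/def2-TZVP//B3LYP-D3(BJ)/def2-SVP in the gas phase.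

A standard state names the reference at which each molecule's free energy is counted: a fixed pressure for a gas, a fixed concentration for dissolved species. On the molar reference, the harmonic treatment gives a barrier of 17.4 kcal/mol in free energy (harmonic, 1 M) above the separated molecules at ωB97M-V/def2-TZVP//B3LYP-D3(BJ)/def2-SVP in the gas phase. The same reference with the low modes after Grimme gives a barrier of 17.5 kcal/mol in free energy (low modes after Grimme, 1 M) above the separated molecules at ωB97M-V/def2-TZVP//B3LYP-D3(BJ)/def2-SVP in the gas phase.

The path ends with a reaction energy of -20.7 kcal/mol in electronic energy between the minima at the two ends of the path at ωB97M-V/def2-TZVP//B3LYP-D3(BJ)/def2-SVP in the gas phase. The geometry method has a reaction energy of -17.9 kcal/mol in electronic energy between the minima at the two ends of the path at B3LYP-D3(BJ)/def2-SVP in the gas phase. The separated species come to a reaction energy of -28.1 kcal/mol in electronic energy between the separate, relaxed molecules of the two sides at ωB97M-V/def2-TZVP//B3LYP-D3(BJ)/def2-SVP in the gas phase. The blind forecast of -20.0 kcal/mol for the reaction energy in electronic energy between the separate, relaxed molecules of the two sides at ωB97M-V/def2-TZVP//B3LYP-D3(BJ)/def2-SVP in the gas phase came out 8.1 kcal/mol too high.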